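Start with the groups at the reacting atoms in `[CH2:1]=[O+:3][O-:4].c1coc([CH:5]=[CH2:2])c1>>c1coc([C@H:5]2[O:4][O:3][CH2:1][CH2:2]2)c1`: a furan ring sits on C5, C5 also carries one hydrogen, and C1 and C2 each carry two hydrogens. As drawn, from left to right, this step is a 1,3-dipolar cycloaddition of a carbonyl oxide to an alkene.

The carbonyl oxide on the left, `[CH2:1]=[O+:3][O-:4]`, is a chain of three atoms: C1 is a methylene carbon double-bonded to O3, which carries a formal positive charge, and O3 is bonded to O4, which carries a formal negative charge. The alkene, `[CH2:2]=[CH:5]c1ccco1`, is a vinyl group on furan, attached at the ring carbon next to the ring oxygen: C5 is the alkene carbon bonded to that ring, and C2 is the methylene end. On the right stands `c1coc([C@@H:5]2[CH2:2][CH2:1][O:3][O:4]2)c1`, a neutral five-membered ring of two adjacent oxygens and three carbons, with the furan on C5. Two bonds form: C1-C2 joins the carbon of the carbonyl oxide to the methylene end of the alkene, and O4-C5 joins the negatively charged oxygen to the carbon bearing the furan. C1-O3 drops to a single bond, and C2-C5 drops to a single bond. No bond breaks as drawn. The formal charges on O3 and O4 are gone, and C5 is a stereocentre in the product.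

Reaction energies are differences between the separate, relaxed molecules of the two sides; the two levels differ in how the energy is computed, not in the structures: the geometries are those of B3LYP-D3(BJ)/def2-SVP; all energies are electronic energies in the gas phase. From B3LYP-D3(BJ)/def2-SVP to ωB97M-V/def2-TZVP this step's reaction energy goes from -62.8 kcal/mol to -68.1 kcal/mol: the reaction energy shifts by -5.3 kcal/mol. For this class (241 counted steps), shifts run from -5.1 kcal/mol to -3.0 kcal/mol in eight cases of ten, with a median of -4.2 kcal/mol; among those counted, this step lies under that span. For a further step in this class, the estimate of the reaction energy at ωB97M-V/def2-TZVP is the value at B3LYP-D3(BJ)/def2-SVP less 4.2 kcal/mol, allowing 1.2 kcal/mol (how far that span reaches from its median); the margin tells how well the one level can stand in for the other in this class, not how accurate either is. On this step: -62.8 kcal/mol less 4.2 kcal/mol gives -67.0 kcal/mol; the value computed at ωB97M-V/def2-TZVP is -68.1 kcal/mol, 1.1 kcal/mol away, inside the margin; since the margin is the span's longer side, a step beyond the end nearer the median can still lie inside it.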